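What happens to the atoms in `FC(F)(F)c1ccc([C:9](=[O:4])/[CH:6]=[C:3](/C(F)(F)F)[O:2][SiH3:7])cc1>>FC(F)(F)c1ccc(/[C:9]([O:4][SiH3:7])=[CH:6]/[C:3](C(F)(F)F)=[O:2])cc1`, and how high is the barrier of this step?

Start with the bonds that have to be made and broken: O4-Si7 forms and O2-Si7 breaks. The step drawn here, read from left to right, is a 1,5-shift of a silyl group between the two oxygens of a silyl enol ether of a 1,3-dicarbonyl compound.

Now take the reactant piece by piece. Si7 carries three hydrogens and is bonded to O2. O2 stands on C3, which also carries a trifluoromethyl group and is joined by a double bond to C6. C6 bears one hydrogen and is joined by a single bond to C9. C9 is a ketone carbon: it has a double bond to O4 and carries a phenyl ring, and that ring has a second trifluoromethyl group in the position para to C9. As drawn, O2 and C9 stand on the same side of the double bond between C6 and C3.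

Follow the chain from one oxygen to the other: O2, C3, C6, C9, O4. Si7 starts at one end of this chain and finishes at the other, and the four bonds in between change their order. C9-C6 rises to a double bond, and C3-O2 rises to a double bond. O4-C9 drops to a single bond, and C6-C3 drops to a single bond.

In the product, O4 bears Si7, and C9 now carries O4, the phenyl ring and a double bond to C6. C3 is now a ketone carbon, with its trifluoromethyl group and a double bond to O2. As drawn, O4 and C3 stand on the same side of the new double bond.

On geometries from B3LYP-D3(BJ)/def2-SVP throughout: electronic energies in the gas phase, with barriers from the reactant at its lowest located minimum. +0.4 kcal/mol: by so much this step's barrier moves from B3LYP-D3(BJ)/def2-SVP, 6.4 kcal/mol, to B3LYP-D3(BJ)/def2-TZVP, 6.8 kcal/mol. The 49 steps of its class computed alike show +0.8 kcal/mol in the median for that change, eight of ten between +0.2 kcal/mol and +1.5 kcal/mol: this step lies inside that span. What to allow for on a next step of this class computed alike: 0.7 kcal/mol around the barrier at B3LYP-D3(BJ)/def2-SVP with the class's median added, as in eight of ten or more of these steps. For this step too the sum came within the allowance: 7.2 kcal/mol, 0.4 kcal/mol from its barrier at B3LYP-D3(BJ)/def2-TZVP.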